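The bonds that have to be made and broken are named by the atom labels of the reaction `CC[C@@H:8](C1CCC1)[C:5](=O)[N:7]=[N+:3]=[N-:4]>>CC[C@@H:8](C1CCC1)[N:7]=[C:5]=O.[N:3]#[N:4]`. The step drawn here, read from left to right, is a Curtius rearrangement. The reactant `CC[C@H:8]([C:5](=O)[N:7]=[N+:3]=[N-:4])C1CCC1` is an acyl azide. Its carbonyl carbon C5 bears a doubly bonded oxygen, the stereocentre C8 and the azide chain N7, N3, N4. In that chain N7 is the inner nitrogen, bonded to C5; N3 is the central nitrogen, with a formal positive charge; and N4 is the terminal nitrogen, with a formal negative charge. Both N7-N3 and N3-N4 are drawn as double bonds. Besides C5, the stereocentre C8 bears one hydrogen, an ethyl group and a cyclobutyl group, whose ring consists of four carbons. Two bonds break: C8-C5, which ties the stereocentre to the carbonyl carbon, and N7-N3, which ties the inner nitrogen to the central one. One bond forms: C8-N7, between the stereocentre and the inner nitrogen. C5-N7 rises to a double bond, and N3-N4 rises to a triple bond. The oxygen on C5 takes part in none of the listed changes. The hydrogen, the ethyl group and the cyclobutyl group all stay on C8, and the labelled structures write N7 in the position that C5 has in the reactant, with the same stereo mark on C8. What is new in `CC[C@H:8]([N:7]=[C:5]=O)C1CCC1` is the isocyanate group on C8, and `N#N` stands apart as a neutral molecule of nitrogen. Barriers from the reactant at its lowest located minimum, in electronic energy, in the gas phase, on geometries optimised at B3LYP-D3(BJ)/def2-SVP. -3.6 kcal/mol: by so much this step's barrier moves from M06-2X/def2-TZVP, 29.4 kcal/mol, to ωB97M-V/def2-TZVP, 25.8 kcal/mol. Of its class 203 steps are computed alike: for them that move has a median of -3.8 kcal/mol, and eight of ten lie between -4.3 kcal/mol and -3.4 kcal/mol: this step lies inside that span. A next step of this class computed alike: its barrier at M06-2X/def2-TZVP plus the class's median, give or take 0.5 kcal/mol, is what to expect at ωB97M-V/def2-TZVP: it held in eight of ten or more of these steps. Tried on this step: 25.6 kcal/mol expected, 25.8 kcal/mol found at ωB97M-V/def2-TZVP: off by 0.2 kcal/mol, inside the allowance.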